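Here is the step, and you read it from its groups: `CC(=O)OC[N+:5](=[CH2:9])[CH-:2][C:10](C)=[C:4](C)[CH3:6]>>CC(=O)OC[N:5]([CH3:9])/[CH:2]=[C:10](/C)[C:4](C)=[CH2:6]`. The step drawn here, read from left to right, is a [1,6] shift of hydrogen from a methyl group, cis to the dipole on the far carbon of the vinyl group, to the methylene end of a vinyl azomethine ylide, giving an N-methyl-1-aminodiene.

What sits on the reacting atoms? C6 is a methyl carbon carrying H6, and it stands on C4, which bears a methyl group as well and is drawn double-bonded to C10. C10 has a methyl group of its own and is joined to C2, a carbon with one hydrogen and the formal negative charge. C2 is bonded to N5, which carries the formal positive charge, an acetoxymethyl group and a double bond to C9, a methylene carbon.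

And what stands on the right? A neutral aminodiene: N5 has three single bonds, C9 is a methyl carbon, C6 keeps two hydrogens, and neither N5 nor C2 carries a formal charge.

Which bonds are new, and which are gone? H6-C9 forms and H6-C6 breaks, as H6 passes from C6 to C9. C6-C4 rises to a double bond, and C10-C2 rises to a double bond. C4-C10 drops to a single bond, and N5-C9 drops to a single bond.

All energies are electronic energies in the gas phase; reaction energies are differences between the reactant and the product, each at its lowest located minimum; the geometries come from B3LYP-D3(BJ)/def2-SVP and stay the same at both levels. This step's reaction energy reads -27.3 kcal/mol at B3LYP-D3(BJ)/def2-SVP and -31.8 kcal/mol at ωB97M-V/def2-TZVP, a shift of -4.5 kcal/mol. Within the class, over 127 counted steps, the median shift is -4.5 kcal/mol, with eight of ten between -5.7 kcal/mol and -3.3 kcal/mol; this step is among those counted and lies inside that span. For a further step of this class, its reaction energy at B3LYP-D3(BJ)/def2-SVP less 4.5 kcal/mol stands for the one at ωB97M-V/def2-TZVP; 1.2 kcal/mol is the margin, as far as that span reaches from the median; the margin is on the shift between the two levels alone, not on how accurate either level is. On this step -27.3 kcal/mol less 4.5 kcal/mol gives -31.8 kcal/mol, which is the value computed at ωB97M-V/def2-TZVP to the tenth; without the median shift the two values lie 4.5 kcal/mol apart.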